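Which bonds change in `C[N:7](C)[N:1](N)[CH2:8][C:2]#N>>N[N:1]=[CH2:8].C[N:7](C)[C:2]#N`, how far is the barrier of this step corrected, and what margin does a further step of the same class need? N7-C2 has to form, C8-C2 and N1-N7 have to break, and C8-N1 rises to a double bond. A carbon-nitrogen bond forms, a carbon-carbon bond breaks, a nitrogen-nitrogen bond breaks and a carbon-nitrogen single bond becomes a double bond: this pattern the step shares with the other members of its class, steps that start from one molecule, all from a public data set, all recomputed at one level. The sorting looks at the changing bonds and at which of them share an atom, at nothing beyond in the molecule; the members hold up to 9 non-hydrogen atoms. The reactant `C[N:7](C)[N:1](N)[CH2:8][C:2]#N` is an open chain of three nitrogen atoms with N1 in the middle. N1 carries three single bonds: one to a terminal amino group, one to N7 and one to the methylene carbon C8. N7 bears two methyl groups. C8 bears two hydrogens and is joined to C2, the carbon of the cyano group. The reacting atoms are linked in the sequence N7, N1, C8, C2, and at the saddle point they form a ring of four atoms. The amino group on N1 and the methyl groups on N7 stand outside that ring. The step gives two molecules. One is formaldehyde hydrazone, `[CH2:8]=[N:1]N`, in which N1 bears the amino group and C8 is a methylene end. The other is dimethylcyanamide, `C[N:7](C)[C:2]#N`, in which the cyano carbon C2 now bears N7 with its two methyl groups. In this class one molecule passes through the saddle point; its barriers here are measured from the minimum at the reactant end of the path, at B3LYP-D3(BJ)/def2-SVP, gas phase, on that level's own geometries and harmonic frequencies. At absolute zero the vibrations still hold energy, the zero-point energy; its change up to the saddle point corrects the electronic barrier. This step has an electronic barrier of 50.8 kcal/mol; with zero-point energy it stands at 48.6 kcal/mol: a correction of -2.2 kcal/mol. The class is counted over 55 steps: their median correction is -3.0 kcal/mol, and four in five of them fall between -3.9 kcal/mol and -1.9 kcal/mol; the step told here lies inside that range. For a further step of the class: its electronic barrier less 3.0 kcal/mol, margin 1.1 kcal/mol: enough in at least four of five counted steps. Checked on this step itself: 47.8 kcal/mol from the rule, 48.6 kcal/mol from the calculation, a distance of 0.8 kcal/mol, inside the margin.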